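Bonds to make and break in `C[CH2:5][C:2](=O)[CH:1]=[N+:7]=[N-:4]>>C[CH2:5][CH:1]=[C:2]=O.[N:7]#[N:4]`: C5-C1 has to form, while C5-C2 and C1-N7 have to break. The step drawn here, read from left to right, is a Wolff rearrangement. The left side is one molecule, the diazo ketone `C[CH2:5][C:2](=O)[CH:1]=[N+:7]=[N-:4]`. Its carbonyl carbon, C2, carries an ethyl group through the methylene carbon C5, and on its other side it carries the diazo carbon C1. C1 bears one hydrogen and is double-bonded to N7, which has the formal plus charge; the terminal nitrogen, N4, has the formal minus charge. The right side is two separate molecules, the ketene `C[CH2:5][CH:1]=[C:2]=O` and dinitrogen `[N:7]#[N:4]`. The ethyl group passes from C2 to C1, attached through C5: C5-C1 is the new bond and C5-C2 is lost. C1-N7 breaks, and N7 and N4 leave as dinitrogen. N7-N4 is drawn double on the left and triple on the right. C2-C1 rises to a double bond, and C2 is then the ketene carbon.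

The energies are electronic, in the gas phase; both levels are run on one set of geometries, from B3LYP-D3(BJ)/def2-SVP; a reaction energy is the difference between the separate, relaxed molecules of the two sides. This step's reaction energy is -21.1 kcal/mol at B3LYP-D3(BJ)/def2-SVP and -26.9 kcal/mol at B3LYP-D3(BJ)/def2-TZVP: the reaction energy shifts by -5.8 kcal/mol. Within the class, over 110 counted steps, shifts run from -6.4 kcal/mol to -5.3 kcal/mol in eight cases of ten, with a median of -5.9 kcal/mol; this step, one of those counted, lies inside that span. As to a further step of the class, the reaction energy at B3LYP-D3(BJ)/def2-TZVP is estimated as the one at B3LYP-D3(BJ)/def2-SVP less 5.9 kcal/mol, give or take 0.6 kcal/mol (how far that span reaches from its median); such a margin covers the move from one level to the other and says nothing of the error left at the second. On this step: -21.1 kcal/mol less 5.9 kcal/mol gives -27.0 kcal/mol, where B3LYP-D3(BJ)/def2-TZVP gives -26.9 kcal/mol; the difference, 0.1 kcal/mol, is inside the margin.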